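In `C[C:2](=[CH2:7])[C:1](F)=[CH2:4].CC(=O)OC[CH:3]=[O:8]>>CC(=O)OC[C@H:3]1[CH2:4][C:1](F)=[C:2](C)[CH2:7][O:8]1`, fluorine sits on C1 and a methyl group on C2, the two inner carbons of the diene. C4 and C7 are its methylene ends. The aldehyde carbon C3 carries an acetoxymethyl group and is double-bonded to O8. The step drawn here, read from left to right, is a hetero-Diels-Alder reaction of a diene with a heterodienophile. C4-C3 forms and C7-O8 forms, and these new bonds close a six-membered ring. C3-O8 drops to a single bond, C4-C1 and C2-C7 each drop to a single bond, and C1-C2 rises to a double bond.

The forecaster reasoned that a carbonyl dienophile should be a poor partner for a simple diene, given a strong carbon-oxygen double bond. The forecaster expected a barrier above that of an all-carbon cycloaddition with an activated alkene, there being no acid to activate the aldehyde. The forecaster judged the diene roughly neutral, with less electron density from fluorine on C1 and more from the methyl group on C2. The acetoxymethyl group should help only a little. For the energy of the whole step, the diene's s-cis form was expected to cost little. The forecaster also expected an exothermic step, with one new carbon-carbon and one new carbon-oxygen single bond outweighing the loss of one carbon-carbon and one carbon-oxygen pi bond.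

How high is the climb? Here the level is ωB97M-V/def2-TZVP//B3LYP-D3(BJ)/def2-SVP in the gas phase, energies are told in electronic energy and a barrier is measured from the separated molecules, save where something else is named. The saddle point in question is the exo one, and its reacting atoms form a ring of six. The calculation gives a barrier of 23.9 kcal/mol in electronic energy above the separated molecules at ωB97M-V/def2-TZVP//B3LYP-D3(BJ)/def2-SVP in the gas phase. The blind forecast of 30.0 kcal/mol for the barrier in electronic energy above the separated molecules at ωB97M-V/def2-TZVP//B3LYP-D3(BJ)/def2-SVP in the gas phase came out 6.1 kcal/mol too high.

A second starting point for the count lies at the minimum that the two partners form on approach, and from there the same saddle point presents a barrier of 26.9 kcal/mol in electronic energy above the complex of the two partners at ωB97M-V/def2-TZVP//B3LYP-D3(BJ)/def2-SVP in the gas phase. The distance between the two zeros can also be stated directly. On that distance, counted from the complex of the two partners the barrier in electronic energy at B3LYP-D3(BJ)/def2-SVP in the gas phase is 5.5 kcal/mol higher than counted from the separated molecules. Keep basis-set superposition in mind: with a double-zeta basis, partners that sit close use each other's basis functions, so the complex and the saddle point both come out a few kcal/mol too low relative to the separated molecules.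

The method is the next thing to vary. Keeping the structures of the saddle point and of the minima on both sides as B3LYP-D3(BJ)/def2-SVP gave them, the barrier in electronic energy above the separated molecules in the gas phase is 16.7 kcal/mol at B3LYP-D3(BJ)/def2-SVP, 23.1 kcal/mol at M06-2X/6-311+G(d,p), 19.6 kcal/mol at M06-2X/6-31G(d), 19.0 kcal/mol at PBE0-D3(BJ)/def2-TZVP and 23.9 kcal/mol at ωB97M-V/def2-TZVP. Each of these values can also be read as a shift from the method that supplied the geometries. To begin with, from B3LYP-D3(BJ)/def2-SVP to PBE0-D3(BJ)/def2-TZVP//B3LYP-D3(BJ)/def2-SVP the barrier, counted from the separated molecules, rises by 2.3 kcal/mol; both barriers are in electronic energy in the gas phase. Next, from B3LYP-D3(BJ)/def2-SVP to M06-2X/6-31G(d)//B3LYP-D3(BJ)/def2-SVP the barrier, counted from the separated molecules, rises by 2.9 kcal/mol; both barriers are in electronic energy in the gas phase. Finally, from B3LYP-D3(BJ)/def2-SVP to M06-2X/6-311+G(d,p)//B3LYP-D3(BJ)/def2-SVP the barrier, counted from the separated molecules, rises by 6.4 kcal/mol; both barriers are in electronic energy in the gas phase.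

What remains is where the step leads. The path has a reaction energy that comes to -17.6 kcal/mol in electronic energy between the minima at the two ends of the path at ωB97M-V/def2-TZVP//B3LYP-D3(BJ)/def2-SVP in the gas phase. It also has a reaction energy that comes to -16.8 kcal/mol in electronic energy between the minima at the two ends of the path at B3LYP-D3(BJ)/def2-SVP in the gas phase. The step shows a reaction energy that comes to -28.5 kcal/mol in electronic energy between the separate, relaxed molecules of the two sides at ωB97M-V/def2-TZVP//B3LYP-D3(BJ)/def2-SVP in the gas phase. The blind forecast of -17.0 kcal/mol for the reaction energy in electronic energy between the separate, relaxed molecules of the two sides at ωB97M-V/def2-TZVP//B3LYP-D3(BJ)/def2-SVP in the gas phase came out 11.5 kcal/mol too high.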